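`C/[N:4]=[C:6](\N)[O:7][C:8](=O)O`

C8-N4 has to be made and C8-O7 broken in `C/[N:4]=[C:6](\N)[O:7][C:8](=O)O>>C[N:4]([C:8](=O)O)[C:6](N)=[O:7]`. This step is classed by the bonds that change in it: a carbon-nitrogen bond forms, a carbon-oxygen bond breaks, a carbon-oxygen single bond becomes a double bond and a carbon-nitrogen double bond becomes a single bond; the other members are steps that start from one molecule, taken from two public data sets and computed anew, that share this pattern. Membership goes by the changing bonds and by which of them share an atom, not by what else the molecule bears; the largest member has 9 non-hydrogen atoms.

The reactant is an open chain with no ring as drawn, and the reacting atoms lie along it in the order N4, C6, O7, C8. N4 carries a methyl group and no hydrogen, and it is bound to C6 by the double bond. C6 has two further neighbours, an amino group and O7, both on single bonds. O7 is the bridging oxygen between C6 and C8. C8 carries a carbonyl oxygen and a hydroxyl group besides O7, making a carboxyl group on that bridge. At the saddle point the four reacting atoms form a ring of four atoms. C6-O7 rises to a double bond and C6-N4 drops to a single bond. The new bond in the product is C8-N4: N4 now bears three carbons, those of the methyl group, C6 and the carboxyl group, and O7 stands on C6 as a carbonyl oxygen beside the amino group.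

Geometries from B3LYP-D3(BJ)/def2-SVP; on them electronic energies in the gas phase, barriers from the minimum at the reactant end of the path. From M06-2X/def2-TZVP to ωB97M-V/def2-TZVP this step's barrier goes from 22.4 kcal/mol to 20.1 kcal/mol: by -2.3 kcal/mol. The class's own record, 50 steps computed alike: a median move of -2.9 kcal/mol, eight of ten from -4.6 kcal/mol to -2.2 kcal/mol: this step lies inside that span. For a next step computed alike expect the barrier at ωB97M-V/def2-TZVP within 1.7 kcal/mol of its barrier at M06-2X/def2-TZVP plus the class's median: in the class itself that held for eight of ten or more of the steps. Taken as it is, this step's barrier at M06-2X/def2-TZVP misses the one at ωB97M-V/def2-TZVP by 2.3 kcal/mol; with the median added the sum reads 19.5 kcal/mol and misses by 0.6 kcal/mol: within the allowance. The 50 steps counted include this step.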